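Let us put the step on the board: `COC(OC)[C:4]#[N+:2][CH-:3]/[CH:8]=[CH:1]/C>>COC(OC)[C:4]1=[N:2][CH:3]=[CH:8][C@H:1]1C`.

We have one bond to make, C4-C1, and the drawing marks none to break. C3-C8 rises to a double bond, C8-C1 drops to a single bond, and N2-C4 drops from a triple to a double bond. C1 carries the methyl group, and C4 carries the dimethoxymethyl group. The formal plus on N2 and the formal minus on C3 are gone in the product. The product as drawn holds a five-membered ring.

As drawn, from left to right, this step is a 1,5-electrocyclisation of a C-vinyl nitrile ylide.

How high is the climb to the saddle point of this step? Is that one number, or several? What happens to it when we keep the structures and change the method, and what happens when we wrap the molecule in a continuum?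

Let us fix the convention: unless something else is named, barriers are counted from the reactant at its lowest located minimum and given in electronic energy, in the gas phase, at ωB97M-V/def2-TZVP//B3LYP-D3(BJ)/def2-SVP. On that footing, the calculation gives a barrier of 10.4 kcal/mol in electronic energy above the reactant at its lowest located minimum at ωB97M-V/def2-TZVP//B3LYP-D3(BJ)/def2-SVP in the gas phase.

Now we keep the structures and write the other methods beside it. Level after level on the same structures (the saddle point and the minima on both sides, from B3LYP-D3(BJ)/def2-SVP), the barrier in electronic energy above the reactant at its lowest located minimum in the gas phase reads 12.9 kcal/mol at B3LYP-D3(BJ)/def2-SVP, 12.3 kcal/mol at B3LYP-D3(BJ)/6-31G(d), 12.7 kcal/mol at M06-2X/6-31G(d), 12.2 kcal/mol at PBE0-D3(BJ)/def2-TZVP and 10.4 kcal/mol at ωB97M-V/def2-TZVP.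

We can take the pairs one at a time, starting from the method that made the geometries. Swap the basis set and keep the functional: from B3LYP-D3(BJ)/def2-SVP to B3LYP-D3(BJ)/6-31G(d)//B3LYP-D3(BJ)/def2-SVP the barrier, counted from the reactant at its lowest located minimum, moves by 0.6 kcal/mol: the two values count as about the same; both barriers are in electronic energy in the gas phase. Now a second functional: from B3LYP-D3(BJ)/def2-SVP to M06-2X/6-31G(d)//B3LYP-D3(BJ)/def2-SVP the barrier, counted from the reactant at its lowest located minimum, moves by 0.2 kcal/mol: the two values count as about the same; both barriers are in electronic energy in the gas phase. Another functional with another basis set comes next: from B3LYP-D3(BJ)/def2-SVP to PBE0-D3(BJ)/def2-TZVP//B3LYP-D3(BJ)/def2-SVP the barrier, counted from the reactant at its lowest located minimum, moves by 0.7 kcal/mol: the two values count as about the same; both barriers are in electronic energy in the gas phase.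

The medium is the last thing on our board. We begin with acetonitrile, in its two continuum forms. Going from the gas phase to a conductor-like polarizable continuum model of acetonitrile at B3LYP-D3(BJ)/def2-SVP, in electronic energy, moves the barrier, counted from the reactant at its lowest located minimum, by 0.4 kcal/mol: the two values count as about the same. Going from the gas phase to the SMD (solvation model based on density) continuum model of acetonitrile at B3LYP-D3(BJ)/def2-SVP, in electronic energy, moves the barrier, counted from the reactant at its lowest located minimum, by 0.3 kcal/mol: the two values count as about the same.

Then we turn to toluene, again in two forms. Going from the gas phase to a conductor-like polarizable continuum model of toluene at B3LYP-D3(BJ)/def2-SVP, in electronic energy, moves the barrier, counted from the reactant at its lowest located minimum, by 0.2 kcal/mol: the two values count as about the same. Going from the gas phase to the SMD (solvation model based on density) continuum model of toluene at B3LYP-D3(BJ)/def2-SVP, in electronic energy, moves the barrier, counted from the reactant at its lowest located minimum, by 0.4 kcal/mol: the two values count as about the same.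

Where does the step lead, once the ring is closed? The path shows a reaction energy of -40.8 kcal/mol in electronic energy between the minima at the two ends of the path at B3LYP-D3(BJ)/def2-SVP in the gas phase. The path also shows a reaction energy of -49.8 kcal/mol in electronic energy between the minima at the two ends of the path at ωB97M-V/def2-TZVP//B3LYP-D3(BJ)/def2-SVP in the gas phase.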